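Four carbons react here, and each carries one hydrogen and one further group. In `[H]/N=[CH:9]\[CH:7]=O`, C7 bears the doubly bonded oxygen of an aldehyde and C9 bears the doubly bonded nitrogen of an imine, and that nitrogen carries a hydrogen of its own. A single bond joins C7 to C9, which places the aldehyde and the imine on adjacent carbons. In `C/[CH:6]=[CH:3]\N`, a double bond joins C3 to C6; C3 bears an amino group and C6 bears a methyl group. With its nitrogen attached directly to a carbon of the double bond, this molecule is an enamine. The step as drawn is `[H]/N=[CH:9]\[CH:7]=O.C/[CH:6]=[CH:3]\N>>[H]/N=[CH:9]\[C@@H:6](C)[C@@H:3](N)[CH:7]=O`. Its class: steps of two public data sets, computed anew, in which bonds between the same elements form, break and change their order in the same pattern. Four carbon-carbon bonds change. C3-C7 forms, joining the amino-bearing carbon to the aldehyde carbon. C6-C9 forms, joining the methyl-bearing carbon to the imine carbon. C7-C9 breaks, and the link between the aldehyde carbon and the imine carbon is lost. C3-C6 drops to a single bond. At the saddle point, the reacting atoms C3, C6, C7 and C9 form a ring of four atoms. The carbon-oxygen double bond at C7 and the carbon-nitrogen double bond at C9 stand as drawn in the reactant, and neither the amino group nor the methyl group changes its bonds. The product `[H]/N=[CH:9]\[C@@H:6](C)[C@@H:3](N)[CH:7]=O` is an open chain of four carbons, C7, C3, C6 and C9 in that order, with the aldehyde at one end and the imine at the other; C3 and C6 are now stereocentres, C3 bearing the amino group and C6 the methyl group. Both barriers are electronic energies in the gas phase, counted from the separated molecules, on geometries from B3LYP-D3(BJ)/def2-SVP. This step's barrier is 59.8 kcal/mol at M06-2X/def2-TZVP and 60.5 kcal/mol at ωB97M-V/def2-TZVP: it moves by +0.7 kcal/mol. The 189 steps of its class computed alike show +0.1 kcal/mol in the median for that change, eight of ten between -1.0 kcal/mol and +1.5 kcal/mol: this step lies inside that span. A small median move, +0.1 kcal/mol: what counts on a next step of this class computed alike is the allowance, 1.4 kcal/mol around the barrier at M06-2X/def2-TZVP with the median added: it held in eight of ten or more of these steps. This step's own sum, 59.9 kcal/mol, misses its barrier at ωB97M-V/def2-TZVP by 0.6 kcal/mol: within the allowance; with nothing added the two barriers lie 0.7 kcal/mol apart; this step is itself among the 189 steps counted.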